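The forecaster reasoned from `[O-:5][c:4]1c(-n2c3ccccc3nc2N)ccc(N)c1.[CH2:2](C=C)[Br:8]>>[O:5]([CH2:2]C=C)[c:4]1cc(ccc1-n1c2ccccc2nc1N)N.[Br-:8]` that O5 should attack C2 from the back and that bromide should leave in the same single step. In kind, the step is a halide displacement at carbon by an aryloxide. The substrate bears its formal negative charge on O5, which is bonded to the ring carbon C4. In the allyl bromide, Br8 sits on the methylene carbon C2, next to the vinyl group. As drawn, O5-C2 forms and C2-Br8 breaks.

The forecaster assumed that the anion and the neutral bromide would first bind to each other, and that this binding would remove much of the apparent ease of an anion attacking a neutral molecule. A phenoxide should be a much weaker nucleophile than an alkoxide because its charge would spread into the ring. The amino group meta to the oxygen should add little donation. The forecaster thought that the twisted benzimidazole ring would withdraw electrons mildly. Its amino group might stabilize the charge on O5 by contact, and the forecaster reasoned that partial loss of that contact on approach would raise the barrier slightly. The forecaster argued that the open allylic carbon, the adjacent pi system and the excellent bromide leaving group would push the other way. The forecaster expected the carbon-bromine bond to be stretched at the saddle point. The forecaster reasoned that the forming carbon-oxygen bond would be long there, given a delocalized oxygen nucleophile and a good leaving group.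

Energies and geometries were computed with OrbMol v2, which is a neural network potential. The zero is the complex of the two partners, with gas-phase electronic energy, except where stated. The calculation yields a 13.8 kcal/mol barrier. The blind forecast of 11.0 kcal/mol for the barrier proved 2.8 kcal/mol too low. The path was traced from a single starting conformer.

GFN2-xTB provided both the charges and the Wiberg bond orders. The attack geometry has an angle O5-C2-Br8 of 165° in the transition structure. The same structure carries a bond order of 0.30 for O5-C2 at the saddle point, a bond order of 0.43 for C2-Br8 and a bond order of 1.27 for C4-O5.

The allyl bromide shows C2-Br8 of length 1.98 Å at the path's reactant end. The computed saddle point has C2-Br8 of length 2.52 Å at the saddle point. The guess of 2.33 Å for C2-Br8 ended up 0.19 Å too short. On the oxygen side, the new bond appears as O5-C2 at 1.44 Å at the path's product end. The optimised saddle point shows O5-C2 measuring 2.04 Å in the transition structure. The guess of 2.03 Å for O5-C2 was 0.01 Å too short. The potential was fitted to ωB97M-V/def2-TZVPD.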